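`CC(C)C/[N:4]=[C:6](\C)[N:5](C)[C:8](C)=O`

C8-N4 has to form and C8-N5 has to break in this step: `CC(C)C/[N:4]=[C:6](\C)[N:5](C)[C:8](C)=O>>CC(C)C[N:4]([C:8](C)=O)/[C:6](C)=[N:5]/C`. The step drawn here, read from left to right, is a 1,3-shift of an acyl group between the two nitrogens of an amidine.

Notes on the reactant. C6 is the amidine carbon: it bears one methyl group and has two nitrogen neighbours, N4 by a double bond and N5 by a single bond. N4 carries an isobutyl group through that group's methylene carbon, which gives N4 two neighbours in all. The isobutyl chain runs from this methylene carbon to a carbon with two methyl groups. N5 has three neighbours: C6, a methyl group and C8. C8 is the carbonyl carbon of the acetyl group, so it bears a methyl group and a doubly bonded oxygen as well as N5.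

Both structures hold nine carbons, two nitrogens and one oxygen, so the two are isomers. Neither has a ring or a drawn formal charge. The reacting atoms are C8, N4, N5 and C6. N5, C6 and N4 make up a three-atom unit with C8 attached at the N5 end, and the new bond joins C8 to the nitrogen at the opposite end of that unit.

Four bonds change. C8-N4 forms and C8-N5 breaks. N5-C6 rises to a double bond and C6-N4 drops to a single bond.

In the product, N4 has three neighbours, with C8 as the new one alongside C6 and the isobutyl methylene carbon. N5 now has two, C6 and its methyl group. C8 still has its methyl group and its oxygen, and now has N4 as its nitrogen.

In this class one molecule passes through the saddle point; level, geometries and harmonic frequencies: B3LYP-D3(BJ)/def2-SVP; an ideal gas, 298.15 K, 1 atm; barriers count from the reactant at its lowest located minimum. Added here are the changes in zero-point energy and thermal enthalpy and the entropy term, which is minus the temperature times the change in entropy. This reaction's barrier: 29.9 kcal/mol in electronic energy, 28.5 kcal/mol in free energy; the correction is -1.4 kcal/mol. Over 59 counted reactions of the class: a median of -1.3 kcal/mol, -2.1 kcal/mol to -0.5 kcal/mol for four in five; here it lies inside that range. A margin of 0.8 kcal/mol around the electronic barrier less 1.3 kcal/mol took in at least four in five of these reactions: keep it for a further reaction. What the median correction gives here, 28.6 kcal/mol, misses the computed 28.5 kcal/mol by 0.1 kcal/mol: inside the margin.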